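Which of the two new ring bonds gets made first when these two molecules meet?

The step as drawn: `O=[C:5]=[C:2](F)F.CC[C:4]#[C:9]OC(F)(F)F>>CC[C:4]1=[C:9](OC(F)(F)F)[C:5](=O)[C:2]1(F)F`.

As drawn, from left to right, this step is a [2+2] cycloaddition of a ketene with an alkyne to a cyclobutenone.

Partner A is `O=[C:5]=[C:2](F)F`, which bears C2 and C5, and partner B is `CC[C:4]#[C:9]OC(F)(F)F`, which bears C4 and C9.

Reading the structures: C2 bears two fluorine atoms and is double-bonded to C5, which carries the oxygen. C4 carries the ethyl group, C9 carries the trifluoromethoxy group, and the two are joined by a triple bond. Each alkyne carbon has a different group on it, and the two carbons of the other molecule differ as well. C2-C4 and C5-C9 are the two bonds that form. The product has a four-membered ring. C2-C5 drops to a single bond, and C9-C4, drawn triple on the left, is drawn double on the right.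

Open questions before any numbers: do C2-C4 and C5-C9 grow in step, or does one get going on its own? Which molecule hands electrons to which? What does each pay to bend into shape? How high is the pass, and where does the step end?

One convention for later: by bond order is meant the Wiberg bond order in the IAO basis, by charge the IAO charge, at B3LYP-D3(BJ)/def2-SVP.

Now the saddle point itself. The optimised structure has a single imaginary frequency of 357i cm-1, with C2-C4 at 2.84 Å and C5-C9 at 2.00 Å at the transition state. How far has each bond come? C2-C4 stands at 7% of its change in bond order, while C5-C9 stands at 30% of its change in bond order. In raw bond orders, the bond order of C5-C9 at the transition state, 0.31, is larger than that of C2-C4, 0.07. What moves in the imaginary mode? Of the stretching of the two forming bonds in the imaginary mode, C5-C9 makes up 98%.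

And along the whole path? Along the path C5-C9 changes before C2-C4. Does anything sit between the two events? The path runs in two stages through a single transition state, with no minimum between them. Where does the saddle point lie between the two ends? The transition state is early.

Which way do the electrons go? Partner B has given up 0.20 e of charge at the transition state, and partner A has taken up 0.20 e of charge at the transition state. The frontier orbitals speak to the same question: the gap from the HOMO of partner B to the LUMO of partner A at B3LYP-D3(BJ)/def2-SVP, 4.4 eV, is smaller than the gap from the HOMO of partner A to the LUMO of partner B at B3LYP-D3(BJ)/def2-SVP, 7.7 eV.

Energies now. Energies are given in free energy (low modes after Grimme, 1 atm) at PBE0-D3(BJ)/def2-SVP//B3LYP-D3(BJ)/def2-SVP in the gas phase and a barrier is counted from the complex of the two partners, unless something else is named. The calculation puts the pass at a barrier of 7.2 kcal/mol at PBE0-D3(BJ)/def2-SVP//B3LYP-D3(BJ)/def2-SVP in the gas phase, in free energy (low modes after Grimme, 1 atm), above the complex of the two partners.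

What does the bending cost, and what pays for it? The 12.0 kcal/mol of electronic energy to distort partner A, the 4.1 kcal/mol of electronic energy to distort partner B and the electronic interaction energy of -13.9 kcal/mol between them add up to the barrier of 2.2 kcal/mol in electronic energy above the separated molecules at B3LYP-D3(BJ)/def2-SVP in the gas phase.

Where does the step end? The path closes with a -84.2 kcal/mol reaction energy at PBE0-D3(BJ)/def2-SVP//B3LYP-D3(BJ)/def2-SVP in the gas phase, in free energy (low modes after Grimme, 1 atm), between the minima at the two ends of the path. For steps much like this one the more reliable ωB97M-V/def2-TZVP puts the reaction energy about 8 kcal/mol higher than PBE0-D3(BJ)/def2-SVP does, which would make it about -76 kcal/mol in free energy for this step. ωB97M-V/def2-TZVP also gives this step an electronic barrier of 6.9 kcal/mol above the separated molecules, though it may overshoot there.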